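`C/[N:4]=[CH:3]/[CH:1]=[CH:2]\[O:5][C:6](=O)c1ccccc1Cl>>C[N:4](/[CH:3]=[CH:1]\[CH:2]=[O:5])[C:6](=O)c1ccccc1Cl`

`C[Si](C)(C)C[C:6](=O)[O:5]/[CH:2]=[CH:1]\[CH:3]=[N:4]\C>>C[Si](C)(C)C[C:6](=O)[N:4](C)/[CH:3]=[CH:1]\[CH:2]=[O:5]`

One class holds both reactions shown: taken from left to right as drawn, either one is a 1,5-shift of an acyl group from oxygen to nitrogen.

The 2-chlorophenyl member and the (trimethylsilyl)methyl member share the chain of N4, C3, C1, C2 and O5, the methyl group on N4 and the carbonyl group at C6. On the left-hand side of each reaction stands an ester, with C6 bonded to O5, and the chain carries an imine at N4. On the right-hand side stands an amide, with C6 bonded to N4, and the chain carries an aldehyde at C2. N4-C6 is a new bond on the right-hand side, and O5-C6 is lost. Along the chain, C3-C1 rises to a double bond and C2-O5 rises to a double bond; N4-C3 drops to a single bond and C1-C2 drops to a single bond. The one group that is changed is the group on C6. In the 2-chlorophenyl member it is a benzene ring, with chlorine on the ring carbon next to the one attached to C6. In the (trimethylsilyl)methyl member it is a methylene carbon attached to C6 and carrying a silicon atom with three methyl groups. On each side this group sits directly on C6, an atom whose bonds change; its neighbour across C6 is O5 on the left-hand side and N4 on the right-hand side.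

Lower means more negative or less positive, and a lower member is named only where the two differ by more than 1.0 kcal/mol; the four numbers rest on the structures optimised at B3LYP-D3(BJ)/def2-SVP, on which the harmonic frequencies are computed at the same level; the four reaction energies are computed at B3LYP-D3(BJ)/def2-SVP for the gas phase; both reaction energies are defined alike: the difference between the reactant and the product, each at its lowest located minimum, with the left-hand side subtracted; in the free energies the temperature is 298.15 K and each molecule is an ideal gas at 1 atm. The 2-chlorophenyl member's reaction energy in electronic energy amounts to -9.0 kcal/mol, the (trimethylsilyl)methyl member's to -6.1 kcal/mol: a difference of 2.9 kcal/mol, and the 2-chlorophenyl member lies lower. The 2-chlorophenyl member has a reaction energy of -7.7 kcal/mol in free energy, the (trimethylsilyl)methyl member one of -4.3 kcal/mol; the difference comes to 3.4 kcal/mol, and the lower value belongs to the 2-chlorophenyl member. The difference, the (trimethylsilyl)methyl member's reaction energy less the 2-chlorophenyl member's, is itself a reaction energy: that of a formal exchange, the (trimethylsilyl)methyl member's reaction run forwards and the 2-chlorophenyl member's run backwards. On going from electronic energy to free energy the reaction energy of the 2-chlorophenyl member shifts by +1.3 kcal/mol, the one of the (trimethylsilyl)methyl member by +1.8 kcal/mol; the difference was +2.9 kcal/mol and becomes +3.4 kcal/mol: a change of 0.5 kcal/mol. In this class, where 169 pairs of 148 reactions are counted, one reaction energy shifts by 1.5 kcal/mol and a pair's difference by 0.6 kcal/mol (median sizes); in eight pairs out of ten the difference changes by 1.1 kcal/mol at most; ranking is possible in electronic energy for 108 pairs: in free energy the ranking comes out the same in 98, opposite in none, too close to call in 10; this pair was itself counted for the class. For a pair of the class that was not counted, estimate the difference in free energy by the one in electronic energy; eight times out of ten the two lie within 1.1 kcal/mol; of the 108 ranked pairs the ranking survives in 98; single reaction energies are shifted at least twice as much, 1.5 kcal/mol against 0.6 kcal/mol in the median; the accuracy of the harmonic treatment is not what these counts test. This pair: a change of 0.5 kcal/mol in the difference, within the 1.1 kcal/mol that covers eight pairs in ten; and the 2-chlorophenyl member keeps the lower reaction energy from electronic energy to free energy.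

How often such an estimate holds was counted on some computed cases of the class; for further cases it may hold less often.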